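Bonds in play in `O=[N+]([O-])c1cccc(C[C:7]#[CH:4])c1.Cl[B:9](Cl)[Cl:8]>>O=[N+]([O-])c1cccc(C/[C:7](=[CH:4]/[B:9](Cl)Cl)[Cl:8])c1`: C4-B9 and C7-Cl8 have to form, and B9-Cl8 has to break.

The step drawn here, read from left to right, is a haloboration of an alkyne, boron and the halogen adding to one side over four centres.

Left side, two molecules. The organic one is a benzene ring with two substituents meta to each other: a nitro group, drawn with a positive nitrogen and one negative oxygen, and a propargyl chain. That chain is a methylene unit leading out to a terminal alkyne, with C7 as the inner alkyne carbon and C4 as the outer one, which carries a hydrogen. The other molecule is boron trichloride, with B9 at its centre and Cl8 as the one of its three chlorines that changes partner in this step.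

Right side: an alkenyl dichloroborane. B9 sits on the terminal carbon C4, and Cl8 sits on the inner carbon C7, the one bearing the methylene. The C4-C7 triple bond of the alkyne is drawn as a double bond in the product. The drawing fixes the geometry of that double bond: B9 and Cl8 stand cis to each other, on the same side, and the methylene stands trans to B9.

A reaction energy here is the product side's energy less the reactant side's, taken between the separate, relaxed molecules of the two sides; energies, geometries and harmonic frequencies alike come from B3LYP-D3(BJ)/def2-SVP, gas phase; throughout this class two molecules become one. In electronic energy the reaction energy is -23.8 kcal/mol, with zero-point energy -20.9 kcal/mol: this step's correction comes to +2.9 kcal/mol. The correction is a change in zero-point energy, the energy that every vibration keeps even at absolute zero: two molecules end as one, so free motion has turned into further vibrations, and the product side holds more zero-point energy. Over 30,156 computed steps of every class in which two molecules become one (up to 28 non-hydrogen atoms), the middle one of the corrections is +4.5 kcal/mol; four in five stay between +3.4 kcal/mol and +5.6 kcal/mol; a step of an unknown class can go by the rule by the count of molecules: add 4.5 kcal/mol to its electronic reaction energy, with a margin of 1.1 kcal/mol. That count is mostly of cycloadditions, though, and a whole class of any kind can lie outside its margin. In this one class 87 steps are counted: median correction +2.7 kcal/mol, four fifths of them between +2.4 kcal/mol and +3.0 kcal/mol; this step's own correction lies inside that range. With the class known, add 2.7 kcal/mol to a further step's electronic reaction energy to get the one with zero-point energy, with a margin of 0.3 kcal/mol, that range's farthest reach from its median, which covers at least four in five of the counted steps; both margins are on the correction between the two kinds of energy, neither on the level's own error. This step by the count of molecules: -19.3 kcal/mol, against -20.9 kcal/mol from the calculation, a gap of 1.6 kcal/mol, outside the count's margin of 1.1 kcal/mol. The class's rule, worked likewise: -23.8 kcal/mol plus 2.7 kcal/mol gives -21.1 kcal/mol, and that lies 0.2 kcal/mol from the computed -20.9 kcal/mol, inside the class's margin of 0.3 kcal/mol; the nearer estimate is the class's.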